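Every bond stays in place across this step, the rings and the tert-butyl group stay whole, and both ends share one drawing: `c1cc(ncc1)-c1[n:5][c:6](c2ccccc2c1)[NH:2][C:1](=[O:3])[C:4](C)(C)C`. The step is a rotation about the carbon-nitrogen bond in an N-aryl amide. Read the drawing with me. The bond in question is C1-N2. C1 holds O3 and, through C4, a tert-butyl group; N2 holds H2 and C6. C6 belongs to an isoquinoline, where it is bonded to the ring nitrogen N5, and the carbon on the far side of N5 carries a pyridine ring. The coordinates and energies are those of the neural network potential OrbMol v2. Now you have the cast, and the drawing leaves you several questions. Who stands where about the bond? C6 and H2 trade places: C6 is on the side of O3 at the outset, H2 at the finish. What do those atoms do on the way? At the top C6 and H2 straddle the carbonyl plane and lean toward O3. The dihedral angle O3-C1-N2-H2 reads 84° at the top, against about -155° at the outset and about 5° at the finish. At the top the dihedral angle O3-C1-N2-C6 comes to -59°; it is about -10° at the outset and about -145° at the finish. And the bond itself, what becomes of it? At the top C1-N2 measures 1.46 Å; it is 1.38 Å at the outset and 1.39 Å at the finish. Does the nitrogen fold as the turn proceeds? At the outset the total of the bond angles around N2 is 352°, at the top about 350°, at the finish 352°. Does the carbonyl bond respond? At the outset C1-O3 is 1.21 Å, at the top 1.20 Å, at the finish 1.21 Å. Which neighbours move along? The group joined through C4-C1 turns as well, and a turn about N2-C6 comes with the motion. How far does that second turn go? The twist about N2-C6 (zero when flat) goes from about 55° at the outset to about 25° at the top and to about 35° at the finish. The potential approximates ωB97M-V in def2-TZVPD. That leaves the energies, the last thing your walk needs. The scale is gas-phase electronic energy, from the starting form. The whole climb comes to a 10.5 kcal/mol barrier. The path began from one initial conformer. The second minimum sits 3.6 kcal/mol above the first. The account also holds a barrier of 6.9 kcal/mol for the way back. Just one of the two paths over the top was followed.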